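Reactant end of the path, with both partners as drawn: `FC(F)[C:5]#[N+:2][CH2-:4].C1CC[C:9](=[O:7])C1>>FC(F)[C:5]1=[N:2][CH2:4][O:7][C:9]12CCCC2`. Go through the left side atom by atom. In the ylide, C5 carries the difluoromethyl group and is triply bonded to N2. N2 holds the formal plus charge and is joined to C4, a methylene end with the formal minus charge. So the chain C5, N2, C4 has a carbon at each end. The ketone is a five-membered carbon ring, with C9 as its carbonyl carbon, double-bonded to O7, and four methylene carbons making up the remainder of the ring.

Now the right side. C5 is bonded to C9, C4 is bonded to O7, and the formal charges are gone. Two bonds form: C5-C9 and C4-O7. C9-O7 drops to a single bond. Read round the new ring: C5, N2, C4, O7, C9, and back to C5. The product has two five-membered rings that share one carbon.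

Neighbour count, atom by atom. C9 starts with three neighbours, O7 and two ring carbons, and ends with four, with C5 as the new one. O7 starts with one neighbour, C9, and ends with two, C9 and C4. C4 stays bonded to N2 and picks up O7. C5 keeps the difluoromethyl group and N2 and picks up C9. C5 and N2 are doubly bonded on the right.

The step drawn here, read from left to right, is a 1,3-dipolar cycloaddition of a nitrile ylide to a carbonyl group.

Conventions for these notes: energies are given in electronic energy at B3LYP-D3(BJ)/def2-SVP in the gas phase and a barrier is counted from the complex of the two partners, unless something else is named. Likewise, by bond order is meant the Wiberg bond order in the IAO basis, by charge the IAO charge.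

What are the distances and bond orders of C5-C9 and C4-O7 at a point on the climb? The point at 23% of the stretch of the path in which the bonds change has an electronic energy at B3LYP-D3(BJ)/def2-SVP in the gas phase of 12.7 kcal/mol above the complex of the two partners, with 2.36 Å for C5-C9 (bond order 0.17), 2.47 Å for C4-O7 (0.08).

Where does the transition state lie on this stretch? The transition state comes at 44% of the stretch of the path in which the bonds change.

How high does it stand? The climb comes out as a barrier of 15.7 kcal/mol above the complex of the two partners, in electronic energy at B3LYP-D3(BJ)/def2-SVP in the gas phase. Beside it stands a barrier of 15.0 kcal/mol above the complex of the two partners, in electronic energy at ωB97M-V/def2-TZVP//B3LYP-D3(BJ)/def2-SVP in the gas phase.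

Is the transition state early or late? Early or late is judged here by the bond orders: on average the two forming bonds have come 30% of their way at the transition state (early under 40%, late over 60%), which makes it early; the place on the way, in per cent of the stretch, is a second measure. Along the path the bonds change in one stage.

Then look at C5-C9 and C4-O7 again, where the point at 49% of the stretch of the path in which the bonds change has an electronic energy at B3LYP-D3(BJ)/def2-SVP in the gas phase of 15.3 kcal/mol above the complex of the two partners, with 2.11 Å for C5-C9 (bond order 0.42), 2.15 Å for C4-O7 (0.28).

From the point at 49% of that stretch the energy has 58.7 kcal/mol yet to fall to the minimum at the product end of the path. The calculation gives a reaction energy that comes to -43.4 kcal/mol between the minima at the two ends of the path, in electronic energy at B3LYP-D3(BJ)/def2-SVP in the gas phase.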